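`CC(=O)[N-:8]/[N+:2](C)=[N:1]/C.C[C:7]([N+](=O)[O-])=[CH2:4]`

Two bonds have to be made, N1-C4 and N8-C7, in `CC(=O)[N-:8]/[N+:2](C)=[N:1]/C.C[C:7]([N+](=O)[O-])=[CH2:4]>>CC(=O)[N:8]1[N:2](C)[N:1](C)[CH2:4][C@@:7]1(C)[N+](=O)[O-]`. The step drawn here, read from left to right, is a 1,3-dipolar cycloaddition of an azimine to an alkene. The azimine `C/[N:1]=[N+:2](\C)[N-:8]C(C)=O` is an open chain of three nitrogens. Its terminal atom N8 carries an acetyl group and a formal negative charge, the central atom N2 carries a methyl group and a formal positive charge, and the other terminal atom, N1, carries a methyl group and is drawn with a double bond to N2. The alkene `[CH2:4]=[C:7](C)[N+](=O)[O-]` has a methylene end, C4, and an inner carbon, C7, which bears a methyl group and a nitro group. The product `CC(=O)[N:8]1[N:2](C)[N:1](C)[CH2:4][C@@:7]1(C)[N+](=O)[O-]` contains a saturated ring of five atoms, running N8, N2, N1, C4, C7 and closing back to N8. N1-N2 drops to a single bond, and C4-C7 drops to a single bond. The formal charges on N8 and N2 are gone from the product as drawn. C4 is now a ring methylene bonded to N1 and C7. C7 is bonded to N8, C4, the methyl carbon and the nitro nitrogen, and it is drawn as one configuration. Each reaction energy is taken between the separate, relaxed molecules of the two sides; the comparison is of electronic energies in the gas phase; the geometries come from B3LYP-D3(BJ)/def2-SVP and stay the same at both levels. The reaction energy of this step is -37.9 kcal/mol at B3LYP/def2-SVP, -48.9 kcal/mol at B3LYP-D3(BJ)/def2-SVP, a shift of -11.0 kcal/mol. Among the 232 steps counted for this class, the median shift is -9.4 kcal/mol, with eight of ten between -10.9 kcal/mol and -7.8 kcal/mol; among those counted, this step lies under that span. On a further step of the class, the estimate of the reaction energy at B3LYP-D3(BJ)/def2-SVP is the value at B3LYP/def2-SVP less 9.4 kcal/mol; 1.6 kcal/mol is the margin, that span's farthest reach from its median; it is the shift's spread that the margin measures: how near either level comes to the true value is another matter. On this step: -37.9 kcal/mol less 9.4 kcal/mol gives -47.3 kcal/mol; the value computed at B3LYP-D3(BJ)/def2-SVP is -48.9 kcal/mol; the difference, 1.6 kcal/mol, is inside the margin; since the margin is the span's longer side, a step beyond the end nearer the median can still lie inside it.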